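`CC(C)(C)OC(=O)[C@@:8]1(C)[CH2:2][C:7](=O)[O:4]1`

C2-C8, O4-C7, C2-C7 and C8-O4 are the bonds to watch in `CC(C)(C)OC(=O)[C@@:8]1(C)[CH2:2][C:7](=O)[O:4]1>>CC(C)(C)OC(=O)[C:8](C)=[O:4].O=[C:7]=[CH2:2]`. I read the left side of that arrow the way I read a small ring on a route plan: what is in the ring, what hangs off it, and what has to come apart. The ring has four atoms, C8, C2, C7 and O4, and it is a lactone: O4 is the ring oxygen and C7 is the carbonyl carbon, with its carbonyl oxygen outside the ring. C2 is a plain methylene between C7 and C8. C8 carries four different groups: O4, C2, a methyl group and a tert-butyl ester group. That ester group keeps every bond it has as drawn.

The right side of the arrow shows two separate molecules, so the ring has to open in two places. C2-C8 breaks. O4-C7 breaks. These two bonds are opposite sides of the ring, so each product keeps one of the remaining sides. C2-C7 rises to a double bond. With the carbonyl oxygen still on C7, this fragment is ketene, `C=C=O`. C8-O4 rises to a double bond. C8 now holds O4, the methyl group and the ester group, and that fragment is tert-butyl pyruvate, `C[C:8](=[O:4])C(=O)OC(C)(C)C`. The stereocentre at C8 is gone in the product. No new bond joins atoms that were apart, no hydrogen moves, and both products are neutral, like the lactone they come from. All four bond changes belong to the same step, with one saddle point between the ring and the pair of products. The height of that saddle point is what a chemist wants from this calculation.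

No structure was relaxed in a solvent: each number there rests on single points at the gas-phase geometries and is set against the gas phase; energies are electronic, at B3LYP-D3(BJ)/def2-SVP, the barrier counted from the minimum at the reactant end of the path; 0.5 kcal/mol or less counts as about the same. For opening this ring the calculation gives a barrier of 53.1 kcal/mol in the gas phase. In the conductor-like model acetonitrile raises the barrier by 1.5 kcal/mol and toluene raises it by 0.8 kcal/mol. In SMD acetonitrile raises the barrier by 2.1 kcal/mol and toluene raises it by 1.3 kcal/mol. Between the conductor-like model and SMD the barrier differs most for acetonitrile: by 0.6 kcal/mol, SMD's being the higher. By charge is meant the IAO charge. The labelled atoms are the four ring atoms as drawn, C2, O4, C7 and C8, and at them C2-C8 and O4-C7 break, and C2-C7 and C8-O4 each rise to a double bond. Signs aside, the labelled atoms bear 0.22 e more charge at the transition state than at the reactant end of the path. Of every 100 steps computed alike whose labelled atoms bear over 0.10 e more charge, signs aside, at the transition state, acetonitrile in the conductor-like model lowers the barrier in 64, leaves it about the same in 20 and raises it in 16: this step is one of the 16 with the higher barrier; in SMD acetonitrile raises this step's barrier.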